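The question is how high the barrier of this step lies and how that number varies with the level of theory. The reactant `C[N:7]1[C:2](=[O:1])[C:9](=O)[C:5](Cl)=[C:8]1C(=O)C(F)(F)F` is a five-membered ring in which N7 carries a methyl group, C2 and C9 are neighbouring carbonyl carbons, C5 carries a chlorine atom and C8 carries a trifluoroacetyl group. The step as drawn is `C[N:7]1[C:2](=[O:1])[C:9](=O)[C:5](Cl)=[C:8]1C(=O)C(F)(F)F>>C/[N:7]=[C:8](\C(=O)C(F)(F)F)[C:5](Cl)=[C:9]=O.[C-:2]#[O+:1]`. Two bonds break, N7-C2 and C2-C9, and C2 leaves with O1 as carbon monoxide. In the open chain that remains, N7-C8 rises to a double bond, C9-C5 rises to a double bond and C5-C8 drops to a single bond.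

The step drawn here, read from left to right, is a loss of carbon monoxide from a pyrrole-2,3-dione to an imidoylketene.

The forecaster reasoned that the barrier would chiefly reflect the cost of stretching two single bonds at once. The forecaster judged that neither the trifluoroacetyl group nor the chlorine would lower it dramatically. For the energy of the whole step, the forecaster reasoned that two single bonds would be traded for two pi bonds plus the triple bond of carbon monoxide, mistakenly leaving out the C5-C8 pi bond, which is also lost. A ketene should be a high-energy group, and the reactant should enjoy some amide-type conjugation. The forecaster expected the step to end above the reactant in electronic energy.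

Barriers are counted from the reactant at its lowest located minimum; unless something else is named they are given in electronic energy, in the gas phase, at ωB97M-V/def2-TZVP//B3LYP-D3(BJ)/def2-SVP. The calculation yields a barrier in electronic energy above the reactant at its lowest located minimum at ωB97M-V/def2-TZVP//B3LYP-D3(BJ)/def2-SVP in the gas phase that comes to 44.0 kcal/mol. The blind forecast of 34.0 kcal/mol for the barrier in electronic energy above the reactant at its lowest located minimum at ωB97M-V/def2-TZVP//B3LYP-D3(BJ)/def2-SVP in the gas phase came out 10.0 kcal/mol too low.

The same structures can be scored with other methods. With the saddle point and the minima on both sides kept as optimised at B3LYP-D3(BJ)/def2-SVP, the barrier in electronic energy above the reactant at its lowest located minimum in the gas phase comes to 47.4 kcal/mol at B3LYP-D3(BJ)/def2-SVP, 45.6 kcal/mol at B3LYP/6-31G(d), 48.1 kcal/mol at M06-2X/6-31G(d), 52.8 kcal/mol at ωB97X-D/def2-SVP and 44.0 kcal/mol at ωB97M-V/def2-TZVP. Each alternative can also be read as a shift from the level of the geometries. In electronic energy in the gas phase, the change from B3LYP-D3(BJ)/def2-SVP to B3LYP/6-31G(d)//B3LYP-D3(BJ)/def2-SVP lowers the barrier, counted from the reactant at its lowest located minimum, by 1.8 kcal/mol. Next, in electronic energy in the gas phase, the change from B3LYP-D3(BJ)/def2-SVP to M06-2X/6-31G(d)//B3LYP-D3(BJ)/def2-SVP moves the barrier, counted from the reactant at its lowest located minimum, by 0.7 kcal/mol, which counts as about the same. Finally, in electronic energy in the gas phase, the change from B3LYP-D3(BJ)/def2-SVP to ωB97X-D/def2-SVP//B3LYP-D3(BJ)/def2-SVP raises the barrier, counted from the reactant at its lowest located minimum, by 5.4 kcal/mol.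

The step leads on to the open chain and carbon monoxide. The path ends with a 30.2 kcal/mol reaction energy in electronic energy between the minima at the two ends of the path at ωB97M-V/def2-TZVP//B3LYP-D3(BJ)/def2-SVP in the gas phase. Beside it stands a 39.9 kcal/mol reaction energy in electronic energy between the minima at the two ends of the path at B3LYP-D3(BJ)/def2-SVP in the gas phase. Separating the two molecules brings a 32.3 kcal/mol reaction energy in electronic energy between the separate, relaxed molecules of the two sides at ωB97M-V/def2-TZVP//B3LYP-D3(BJ)/def2-SVP in the gas phase. The blind forecast of 8.0 kcal/mol for the reaction energy in electronic energy between the separate, relaxed molecules of the two sides at ωB97M-V/def2-TZVP//B3LYP-D3(BJ)/def2-SVP in the gas phase came out 24.3 kcal/mol too low.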